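Two bonds are at issue in `c1cc(ccc1C#N)C(=O)Nc1/c(c([c:4]1[O-:1])=O)=N/[C@H](C(C)(C)C)C.C[CH2:9][Br:6]>>[c:4]1([O:1][CH2:9]C)c(/c(=N/[C@@H](C)C(C)(C)C)c1=O)NC(=O)c1ccc(C#N)cc1.[Br-:6]`: O1-C9 forms and C9-Br6 breaks. As drawn, the step is a substitution of halide by a squaramide oxyanion.

The substrate is built on a four-membered carbon ring, which bears an imine nitrogen, a ketone oxygen and an amide nitrogen. C4 is a member of that ring, between the carbon with the amide nitrogen and the carbon with the ketone oxygen. O1 is bonded to C4 and carries the formal negative charge. The amide carbonyl bears a benzene ring with a cyano group, and the imine nitrogen bears a stereogenic carbon with a methyl and a tert-butyl group. In the bromoethane, C9 is a methylene carbon that carries a methyl group and Br6.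

The drawn structures give no distances. How long are O1-C9 and C9-Br6 at the saddle point, and how do those lengths stand beside the bonds in the reactant and the product? The optimised saddle point has O1-C9 of length 2.07 Å and C9-Br6 at 2.42 Å in the transition structure. For comparison, the computation gives a C9-Br6 separation of 1.98 Å at the start of the path and O1-C9 at 1.45 Å at the path's end.

How are O1, C9 and Br6 arranged at the saddle point? The structure has an angle O1-C9-Br6 of 163° at the saddle point.

How much bonding do these contacts carry? Here GFN2-xTB gave charges and Wiberg bond orders. The transition state shows a bond order of 0.28 for O1-C9 in the transition structure and a bond order of 0.54 for C9-Br6. Its link between O1 and the ring has a bond order of 1.45 for C4-O1.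

Which partner gives up electrons? The substrate has given up charge at the saddle point, and the bromoethane has taken up charge at the transition state.

How high is the step? The energies and coordinates are those of OrbMol v2, a neural network potential. For the energy, barriers start from the partners' complex, as gas-phase free energy (low modes after Grimme, 298 K, 1 atm), where nothing else is named. The calculation places a 15.9 kcal/mol barrier on this step. The barrier is that of one starting conformer. The potential was fitted to ωB97M-V in def2-TZVPD.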